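The question is what the step `C[C:6](O)([NH:8][CH3:1])[CH3:2]>>C[C-:6](O)[NH+:8]=[CH2:1].[CH4:2]` does at its reacting atoms, and what the calculation gives for its barrier and for a next step of its class. The bond to be made is C2-H1; the bonds to be broken are C6-C2 and C1-H1. By its class are meant the steps of two public data sets, computed anew, that share its pattern of bonds formed, broken and changed in order between the same elements.

The reactant, `[CH3:1][NH:8][C:6](C)([CH3:2])O`, is one open-chain molecule. Its central carbon C6 carries four groups: a hydroxyl group, an unlabelled methyl group, the methyl carbon C2 and the nitrogen N8. N8 carries one hydrogen of its own and the methyl carbon C1, and H1 is one of the three hydrogens on C1. The reacting atoms therefore form a chain, C1, N8, C6, C2, and the two carbons at its ends are the ones that exchange partners. H1 starts on C1, at one end of that chain, and goes to C2, at the other end, and C2 parts from C6. C2 keeps its three hydrogens and, with the former H1 as the fourth, leaves as methane, `C`. The hydroxyl group, the unlabelled methyl group and the hydrogen on N8 stay where they are as drawn, and the reaction takes one molecule to two. The other product is `[CH2:1]=[NH+:8][C-:6](C)O`. New in it are a double bond from N8 to C1, which is now a methylene end, a formal positive charge on N8, which still bears its hydrogen, and a formal negative charge on C6, which now bears three groups. The two formal charges stand on neighbouring atoms, and this product is neutral overall, as the reactant is.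

Electronic energies in the gas phase, barriers from the minimum at the reactant end of the path; both levels on geometries from B3LYP-D3(BJ)/def2-SVP. This step's barrier reads 80.7 kcal/mol at M06-2X/def2-TZVP and 81.0 kcal/mol at ωB97M-V/def2-TZVP, a move by +0.3 kcal/mol. That move has a median of +0.4 kcal/mol in its class (79 steps computed alike) and runs from -0.1 kcal/mol to +0.8 kcal/mol in eight of ten: this step lies inside that span. The class's median move, +0.4 kcal/mol, is small: what counts on a next step of this class computed alike is the allowance: the barrier at M06-2X/def2-TZVP with the median added came within 0.5 kcal/mol of the barrier at ωB97M-V/def2-TZVP in eight of ten or more of these steps. On this step itself 80.7 kcal/mol with the median added gives 81.1 kcal/mol, 0.1 kcal/mol from the 81.0 kcal/mol at ωB97M-V/def2-TZVP: within that allowance; taken as it is, the barrier at M06-2X/def2-TZVP misses that at ωB97M-V/def2-TZVP by 0.3 kcal/mol; this step is itself among the 79 steps counted.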